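Which groups sit on or next to the reacting atoms in `C/C(OC(C)C)=[C:2]1/[CH2:5][C:9](=O)[O:8]1>>CC(OC(C)C)=[C:2]=[CH2:5].O=[C:9]=[O:8]`? The reactant `C/C(OC(C)C)=[C:2]1/[CH2:5][C:9](=O)[O:8]1` holds a ring of four atoms: C2, C5, C9 and O8. C9 is a carbonyl carbon, joined to O8 and to the methylene carbon C5, with its second oxygen attached outside the ring by a double bond. C2 is joined to O8 and C5 and carries a double bond out of the ring to a carbon that bears a methyl group and an isopropoxy group.

The step drawn here, read from left to right, is a loss of carbon dioxide from a 4-alkylidene beta-lactone to an allene.

Which bonds break? C5-C9 breaks and O8-C2 breaks. Both ring bonds to the two other ring atoms are lost, and the ring is gone.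

What is new in the products? C5-C2 rises to a double bond, and C2 bears two double bonds in the allene `[CH2:5]=[C:2]=C(C)OC(C)C`, with the methylene carbon C5 now at one end. C9-O8 rises to a double bond, and C9 bears two double bonds to oxygen in `O=C=O`.

Measured from the reactant at its lowest located minimum, the two barriers share one level, B3LYP-D3(BJ)/def2-SVP in the gas phase, which also gave geometries and harmonic frequencies; in this class one molecule passes through the saddle point.

To the electronic barrier is added the change in zero-point energy, the energy that a molecule's vibrations keep even at absolute zero.

This step's barrier goes from 46.2 kcal/mol in electronic energy to 43.2 kcal/mol with zero-point energy: by -3.0 kcal/mol.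

Over 60 counted steps of the class: a median correction of -3.0 kcal/mol, -3.3 kcal/mol to -2.7 kcal/mol for four in five; this step's correction lies inside that range.

For a further step of the class: its electronic barrier less 3.0 kcal/mol, margin 0.3 kcal/mol: enough in at least four of five counted steps.

For this step the median correction gives 43.2 kcal/mol, the computed barrier 43.2 kcal/mol: a gap of 0.0 kcal/mol, inside the margin.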